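`O=[C:6]=[CH:8]Br.COC(OC)[CH:9]=[O:4]`

Bromine and one hydrogen sit on C8 of the ketene, C6 beside it carries its oxygen, and on the aldehyde side C9 holds one hydrogen and a carbon bearing two methoxy groups: `O=[C:6]=[CH:8]Br.COC(OC)[CH:9]=[O:4]>>COC(OC)[C@@H:9]1[C@H:8](Br)[C:6](=O)[O:4]1`.

As drawn, from left to right, this step is a [2+2] cycloaddition of a ketene with a carbonyl compound to a beta-lactone.

Bromoketene, `O=[C:6]=[CH:8]Br`, is a chain of oxygen, C6 and C8 joined by two double bonds. Its partner, `COC([CH:9]=[O:4])OC`, is dimethoxyacetaldehyde, whose aldehyde group is the double bond between C9 and O4. On the right stands one molecule, `COC(OC)[C@H]1OC(=O)[C@H]1Br`, a four-membered lactone ring of three carbons and one oxygen.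

Two bonds are new on the product side. C8-C9 forms between the ketene carbon that bears bromine and the aldehyde carbon. C6-O4 forms between the central ketene carbon and the aldehyde oxygen. C8-C6 drops to a single bond, and C9-O4 drops to a single bond. The carbonyl group of the product sits on C6, and its oxygen came in with the ketene, while the ring oxygen O4 came in with the aldehyde. C8 and C9 each now bear four different groups, and the product is drawn with a set configuration at both.

Electronic energies in the gas phase are used throughout; one set of geometries, optimised at B3LYP-D3(BJ)/def2-SVP, serves both levels; a reaction energy is the difference between the separate, relaxed molecules of the two sides.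

This step's reaction energy is -38.7 kcal/mol at B3LYP-D3(BJ)/def2-SVP and -32.8 kcal/mol at B3LYP-D3(BJ)/def2-TZVP; that is a shift of +5.9 kcal/mol.

Within the class, over 383 counted steps, the median shift is +6.3 kcal/mol, with eight of ten between +5.4 kcal/mol and +7.4 kcal/mol; this step, one of those counted, lies inside that span.

As to a further step of the class, the reaction energy at B3LYP-D3(BJ)/def2-TZVP is estimated as the one at B3LYP-D3(BJ)/def2-SVP plus 6.3 kcal/mol, allowing 1.1 kcal/mol, as far as that span reaches from the median; it is the shift's spread that the margin measures: how near either level comes to the true value is another matter.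

Worked on this step, -38.7 kcal/mol plus 6.3 kcal/mol makes -32.4 kcal/mol, against -32.8 kcal/mol at B3LYP-D3(BJ)/def2-TZVP; 0.4 kcal/mol apart, inside the margin.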